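B: What does it take to get from the left side of this step to the right: `CCC[C:5]([C-:4](C(F)(F)F)[N+:8](C)=[CH2:7])=[O:6]>>CCC[C:5]1=[C:4](C(F)(F)F)[N:8](C)[CH2:7][O:6]1`?

A: The step drawn here, read from left to right, is a ring closure of an acyl azomethine ylide to a 4-oxazoline.

B: Which bonds have to change?

A: One bond is new. C7-O6 forms, and it closes a five-membered ring of C4, C5, O6, C7 and N8. Nothing breaks. C5-O6 drops to a single bond, N8-C7 drops to a single bond, and C4-C5 rises to a double bond. The formal plus on N8 and the formal minus on C4 are gone on the right.

B: What sits on these atoms?

A: C4 carries the trifluoromethyl group and C5 a propyl chain, N8 bears a methyl group, and C7 is a bare methylene end. O6 is the carbonyl oxygen of the left-hand structure, bonded to C5 alone.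

B: That leaves open questions. How close do O6 and C7 have to come at the saddle point? How far has the new bond got by then, and where do the bonds around it stand? Do the charges on its two ends shift, or stay put?

A: Take the geometry. The optimised saddle point has a single imaginary frequency of 251i cm-1. It shows C7-O6 measuring 2.07 Å at the transition state, and the path ends with C7-O6 measuring 1.45 Å at the product end of the path.

B: And the bond orders?

A: By bond order is meant the Wiberg bond order in the IAO basis, by charge the IAO charge, at B3LYP-D3(BJ)/def2-SVP. The saddle point has C7-O6 with a bond order of 0.35 at the transition state, and C7-O6 stands at 30% of its change in bond order. Elsewhere in the ring stand C4-C5 with a bond order of 1.38, N8-C7 with a bond order of 1.46 and C5-O6 with a bond order of 1.45.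

B: The two ends of the new bond?

A: The calculation has -0.17 e on C7 at the reactant end of the path and -0.03 e on C7 at the transition state. The oxygen end carries -0.49 e on O6 at the reactant end of the path and -0.46 e on O6 at the transition state.

B: Where, then, does the saddle point lie between the two ends of the path?

A: The transition state is early, and along the path the bonds change in one stage.

B: Now the height, the question we opened with.

A: Energies are given in electronic energy with zero-point energy at ωB97M-V/def2-TZVP//B3LYP-D3(BJ)/def2-SVP in the gas phase and a barrier is counted from the reactant at its lowest located minimum, unless something else is named. The barrier in electronic energy with zero-point energy above the reactant at its lowest located minimum in the gas phase, always with the saddle point and the minima on both sides as optimised at B3LYP-D3(BJ)/def2-SVP, comes to 3.2 kcal/mol at B3LYP-D3(BJ)/def2-SVP, 2.2 kcal/mol at B3LYP-D3(BJ)/6-31G(d), 2.2 kcal/mol at B3LYP-D3(BJ)/def2-TZVP, 1.3 kcal/mol at ωB97X-D/def2-TZVP and 1.0 kcal/mol at ωB97M-V/def2-TZVP.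

B: Does a continuum solvent change that?

A: At B3LYP-D3(BJ)/def2-SVP, in electronic energy, the SMD (solvation model based on density) continuum model of acetonitrile in place of the gas phase moves the barrier, counted from the reactant at its lowest located minimum, by 0.3 kcal/mol: the two values count as about the same. Likewise, at B3LYP-D3(BJ)/def2-SVP, in electronic energy, the SMD (solvation model based on density) continuum model of toluene in place of the gas phase moves the barrier, counted from the reactant at its lowest located minimum, by 0.0 kcal/mol: the two values count as about the same.

B: Where does the step end?

A: The step closes with a reaction energy of -16.4 kcal/mol at ωB97M-V/def2-TZVP//B3LYP-D3(BJ)/def2-SVP in the gas phase, in electronic energy with zero-point energy, between the reactant and the product, each at its lowest located minimum.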